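The ring in which the bonds change is the ring of five reacting atoms at the saddle point of this reaction: `N#Cc1cccc([N:9]=[N+:8]=[N-:1])c1.C/[CH:4]=[CH:2]\C=O>>C[C@@H:4]1[N:9](c2cccc(C#N)c2)[N:8]=[N:1][C@@H:2]1C=O`. The step drawn here, read from left to right, is a 1,3-dipolar cycloaddition of an azide to an alkene. The azide `N#Cc1cccc([N:9]=[N+:8]=[N-:1])c1` offers the chain N9, N8, N1, with a positive formal charge on N8 and a negative one on N1; N9 bears a benzene ring that carries a cyano group meta to it. The alkene `C/[CH:4]=[CH:2]\C=O` has a methyl group on C4 and a formyl group on C2. Two bonds form, N9-C4 and N1-C2, and each end of the azide chain meets one carbon of the alkene. C4-C2 drops to a single bond, and N9-N8 drops to a single bond. At the saddle point the arrangement is s-cis: the oxygen of the non-reacting carbonyl group on C2 lies on the same side of its bond to C2 as the double bond C4-C2.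

The saddle point and the minima on both sides were optimised at B3LYP-D3(BJ)/def2-SVP, and every other level named here is a single point on those geometries. How high is the barrier at the level of the optimisation? What do the other levels give for these structures, and how far does each differ from the first number?

Unless something else is named, an energy here is an electronic energy at B3LYP-D3(BJ)/def2-SVP in the gas phase and a barrier is counted from the separated molecules. The level of the optimisation assigns the step a barrier of 11.1 kcal/mol at B3LYP-D3(BJ)/def2-SVP in the gas phase, in electronic energy, above the separated molecules. The single point that keeps this functional and changes the basis set brings a barrier of 14.5 kcal/mol at B3LYP-D3(BJ)/def2-TZVP//B3LYP-D3(BJ)/def2-SVP in the gas phase, in electronic energy, above the separated molecules. A second functional, on the basis set of the optimisation, brings a barrier of 15.0 kcal/mol at ωB97X-D/def2-SVP//B3LYP-D3(BJ)/def2-SVP in the gas phase, in electronic energy, above the separated molecules. That second functional on the other basis set brings a barrier of 18.6 kcal/mol at ωB97X-D/def2-TZVP//B3LYP-D3(BJ)/def2-SVP in the gas phase, in electronic energy, above the separated molecules. A third functional closes the series with a barrier of 16.5 kcal/mol at ωB97M-V/def2-TZVP//B3LYP-D3(BJ)/def2-SVP in the gas phase, in electronic energy, above the separated molecules.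

Now the reaction energies, in the same order. The level of the optimisation assigns the step a reaction energy of -23.5 kcal/mol at B3LYP-D3(BJ)/def2-SVP in the gas phase, in electronic energy, between the separate, relaxed molecules of the two sides. Next comes a reaction energy of -17.7 kcal/mol at B3LYP-D3(BJ)/def2-TZVP//B3LYP-D3(BJ)/def2-SVP in the gas phase, in electronic energy, between the separate, relaxed molecules of the two sides. The third entry is a reaction energy of -31.2 kcal/mol at ωB97X-D/def2-SVP//B3LYP-D3(BJ)/def2-SVP in the gas phase, in electronic energy, between the separate, relaxed molecules of the two sides. The fourth is a reaction energy of -25.5 kcal/mol at ωB97X-D/def2-TZVP//B3LYP-D3(BJ)/def2-SVP in the gas phase, in electronic energy, between the separate, relaxed molecules of the two sides. The series ends with a reaction energy of -28.3 kcal/mol at ωB97M-V/def2-TZVP//B3LYP-D3(BJ)/def2-SVP in the gas phase, in electronic energy, between the separate, relaxed molecules of the two sides.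

How far does each barrier stand from the one at the level of the optimisation? In electronic energy in the gas phase, the change from B3LYP-D3(BJ)/def2-SVP to B3LYP-D3(BJ)/def2-TZVP//B3LYP-D3(BJ)/def2-SVP raises the barrier, counted from the separated molecules, by 3.4 kcal/mol. For the second functional, in electronic energy in the gas phase, the change from B3LYP-D3(BJ)/def2-SVP to ωB97X-D/def2-SVP//B3LYP-D3(BJ)/def2-SVP raises the barrier, counted from the separated molecules, by 3.9 kcal/mol. With its other basis set, in electronic energy in the gas phase, the change from B3LYP-D3(BJ)/def2-SVP to ωB97X-D/def2-TZVP//B3LYP-D3(BJ)/def2-SVP raises the barrier, counted from the separated molecules, by 7.5 kcal/mol. For the third functional, in electronic energy in the gas phase, the change from B3LYP-D3(BJ)/def2-SVP to ωB97M-V/def2-TZVP//B3LYP-D3(BJ)/def2-SVP raises the barrier, counted from the separated molecules, by 5.4 kcal/mol.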